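A pyridine ring and an acetyl group share one carbon in the reaction as drawn: `C[C:6](=[O:2])[C:7](c1cccnc1)=[C:4]=[O:1].C[C:3]#[CH:10]>>C[c:6]1[o:2][c:3](C)[cH:10][c:4](=[O:1])[c:7]1-c1cccnc1`. As drawn, from left to right, this step is a [4+2] cycloaddition of an alpha-oxoketene with an alkyne to a 4H-pyran-4-one. In the alpha-oxoketene `C[C:6](=[O:2])[C:7](c1cccnc1)=[C:4]=[O:1]`, that shared carbon is C7. It carries the pyridine ring through a ring carbon, it is single-bonded to the acetyl carbon C6, and it is double-bonded to the ketene carbon C4. C4 bears only C7 and O1. C6 bears a methyl group and O2, so O2 is the oxygen of the acetyl group and O1 the oxygen of the ketene. No bond of the pyridine ring stands among the bonds that change. The alkyne `C[C:3]#[CH:10]` is propyne. Its triple bond joins C3, which carries a methyl group, to C10, which carries a hydrogen. The two ends of the alkyne differ, and the drawing pairs each with one end of the alpha-oxoketene: the acetyl oxygen O2 meets the methyl-bearing C3, and the ketene carbon C4 meets the hydrogen-bearing C10. Two bonds form, O2-C3 and C4-C10. O2-C6 drops to a single bond, and so does C7-C4. C6-C7 rises to a double bond. C3-C10, a triple bond in the alkyne, drops to a double bond. The product `C[c:6]1[o:2][c:3](C)[cH:10][c:4](=[O:1])[c:7]1-c1cccnc1` has a new six-membered ring of O2 and five carbons, with methyl groups on C6 and C3, a hydrogen on C10, the carbonyl oxygen O1 on C4 and the pyridine ring on C7. Electronic energies in the gas phase, barriers from the separated molecules; both levels on geometries from B3LYP-D3(BJ)/def2-SVP. From B3LYP-D3(BJ)/def2-SVP to ωB97M-V/def2-TZVP this step's barrier goes from 14.4 kcal/mol to 20.4 kcal/mol: by +6.0 kcal/mol. Among the 127 steps of its class computed alike the median move is +7.4 kcal/mol; between +6.1 kcal/mol and +8.2 kcal/mol lie eight of ten: this step lies under the lower end of that span. In eight of ten or more of these steps the class's median, added to the barrier at B3LYP-D3(BJ)/def2-SVP, gave the barrier at ωB97M-V/def2-TZVP to within 1.3 kcal/mol: on a next step of the class computed alike allow for that much. On this step itself 14.4 kcal/mol with the median added gives 21.8 kcal/mol, 1.4 kcal/mol from the 20.4 kcal/mol at ωB97M-V/def2-TZVP: outside that allowance; without the median added the miss is 6.0 kcal/mol; this step is one of the 127 steps counted.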